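`C[N-:6][N+:8]#[C:4]C(F)(F)F.C[C:7](C)=[CH:5]CC#N>>C[N:6]1[N:8]=[C:4](C(F)(F)F)[C:7](C)(C)[C@H:5]1CC#N`

`C[N-:6][N+:8]#[C:4]C(F)(F)F.C[C:7](C)=[CH:5]OC(F)(F)F>>C[N:6]1[N:8]=[C:4](C(F)(F)F)[C:7](C)(C)[C@H:5]1OC(F)(F)F`

The pair shown is made of two reactions of a single class: each time, from left to right as drawn, a 1,3-dipolar cycloaddition of a nitrile imine to an alkene.

Same in both: the left-hand side holds one and the same nitrile imine, a chain of N6, N8 and C4. N6 carries a methyl group and a formal negative charge, N8 a formal positive charge, and C4 a trifluoromethyl group. The alkene beside it has the double bond C7-C5 in both reactions; C7 carries two methyl groups, and C5 carries one hydrogen and the group that varies. The right-hand side of each reaction is a single molecule with a ring of five atoms: N6, N8, C4, C7 and C5. It carries no formal charges. The new bonds are the ones that close this ring: C4-C7 forms and N6-C5 forms. C7-C5 drops to a single bond. C4-N8 is drawn triple on the left-hand side and double on the right-hand side. No pair of bonded atoms comes apart in the drawing.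

Now the one change. The cyanomethyl member has a cyanomethyl group on C5, joined through its methylene carbon. The trifluoromethoxy member has a trifluoromethoxy group on C5, joined through its oxygen. C5 is itself an atom whose bonds change, so the group sits directly on such an atom on both sides: on the left-hand side on an alkene carbon, on the right-hand side on the ring carbon bonded to N6 and C7.

Which member has the lower, that is the more negative, reaction energy is said only for differences above 1.0 kcal/mol; only the level changes; the reaction energies stay electronic and in the gas phase; a reaction energy is, for both members, the difference between the separate, relaxed molecules of the two sides, left-hand side subtracted from right-hand side; the structures of reactants and products were optimised once, at B3LYP-D3(BJ)/def2-SVP, and both levels use them.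

At B3LYP/def2-SVP, -59.0 kcal/mol is computed as the reaction energy of the cyanomethyl member, -62.5 kcal/mol as that of the trifluoromethoxy member, so that the trifluoromethoxy member lies 3.5 kcal/mol lower.

The cyanomethyl member's reaction energy at B3LYP-D3(BJ)/def2-SVP amounts to -70.1 kcal/mol, the trifluoromethoxy member's to -72.7 kcal/mol; the two differ by 2.6 kcal/mol, with the trifluoromethoxy member the lower.

The difference, the trifluoromethoxy member's reaction energy less the cyanomethyl member's, is what a formal exchange would cost or give: the trifluoromethoxy member's reaction forwards together with the cyanomethyl member's backwards.

The cyanomethyl member's reaction energy shifts by -11.1 kcal/mol between B3LYP/def2-SVP and B3LYP-D3(BJ)/def2-SVP; the trifluoromethoxy member's shifts by -10.2 kcal/mol: the difference goes from -3.5 kcal/mol to -2.6 kcal/mol, a change of 0.9 kcal/mol.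

In this class, where 178 pairs of 213 reactions are counted, the median shift of a reaction energy is 7.6 kcal/mol in size, the median change of a difference 0.6 kcal/mol; eight in ten differences change by 1.2 kcal/mol or less; ranking is possible at B3LYP/def2-SVP for 124 pairs: at B3LYP-D3(BJ)/def2-SVP the ranking comes out the same in 110, opposite in 2, too close to call in 12; this pair was itself counted for the class.

Looking ahead to the next pair of this class, the difference at B3LYP/def2-SVP serves as the estimate at B3LYP-D3(BJ)/def2-SVP, to within 1.2 kcal/mol eight times out of ten; the ranking is kept in 110 of 124 ranked pairs; one reaction energy alone shifts by 7.6 kcal/mol in the median, at least double the 0.6 kcal/mol of a difference; the counts compare one setting with the other and give no verdict on either level.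

Carried over unchanged, this pair's difference would be off by 0.9 kcal/mol, within the 1.2 kcal/mol allowed; at B3LYP/def2-SVP as at B3LYP-D3(BJ)/def2-SVP, the lower reaction energy belongs to the trifluoromethoxy member.

How often such an estimate holds was counted on some computed cases of the class; for further cases it may hold less often.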